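`Brc1ccc(/[CH:5]=[S+:2]/[O-:1])cc1.C[C:4]#[C:3]Br>>C[C:4]1=[C:3](Br)[O:1][S:2][C@@H:5]1c1ccc(Br)cc1`

`CC(C)/[CH:5]=[S+:2]/[O-:1].C[C:4]#[C:3]Br>>CC(C)[C@@H:5]1[S:2][O:1][C:3](Br)=[C:4]1C`

One class holds both reactions shown: taken from left to right as drawn, either one is a 1,3-dipolar cycloaddition of a sulfine (a thiocarbonyl oxide) to an alkyne.

One swap separates the two drawings: the 4-bromophenyl group on C5 of the 4-bromophenyl member is an isopropyl group in the isopropyl member. Left-hand side of each reaction: two molecules. One is the sulfine, with a C5-S2 double bond, O1 on S2, a formal plus charge on S2 and a formal minus charge on O1. The other is the alkyne, with a C4-C3 triple bond, bromine on C3 and a methyl group on C4. Right-hand side: one uncharged molecule, a five-membered ring running O1, S2, C5, C4, C3 and back to O1. Two bonds stand there that the left-hand side lacks: C5-C4 and O1-C3. No pair of bonded atoms comes apart. C5-S2 drops to a single bond, and C4-C3 is drawn as a double bond on the right. The changed group sits directly on C5, an atom whose bonds change, on both sides. On the right, C5 is a ring carbon carrying S2, C4, a hydrogen and that group. The bromine of the 4-bromophenyl group stands on the phenyl ring position opposite the carbon bonded to C5.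

Which member has the lower, that is the more negative, reaction energy is said only for differences above 1.0 kcal/mol; either member's reaction energy is a difference between the separate, relaxed molecules of the two sides: right-hand side less left-hand side; neither the kind of energy nor the level changes: each number is an electronic reaction energy at B3LYP-D3(BJ)/def2-SVP; structures are not part of the comparison: reactants and products are the gas-phase ones in both media.

The 4-bromophenyl member has a reaction energy of -63.7 kcal/mol in the gas phase, the isopropyl member one of -67.7 kcal/mol; the isopropyl member's reaction energy is the lower of the two, by 4.0 kcal/mol.

The 4-bromophenyl member's reaction energy in a conductor-like polarizable continuum model of acetonitrile amounts to -59.6 kcal/mol, the isopropyl member's to -63.2 kcal/mol, so that the isopropyl member lies 3.6 kcal/mol lower.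

Run the isopropyl member's reaction forwards and the 4-bromophenyl member's backwards, on paper: the energy of that exchange is the isopropyl member's reaction energy less the 4-bromophenyl member's.

As the medium changes, the 4-bromophenyl member's reaction energy shifts by +4.1 kcal/mol, the isopropyl member's by +4.5 kcal/mol; that takes the difference from -4.0 kcal/mol to -3.6 kcal/mol: a change of 0.4 kcal/mol.

For 566 pairs from 461 reactions of the class, 0.5 kcal/mol is the median size of a difference's change, 4.7 kcal/mol that of a reaction energy's shift; in eight pairs out of ten the change is 1.0 kcal/mol or less; a lower member can be named in the gas phase in 435 pairs: in the conductor-like model of acetonitrile the same member is lower in 411, the other in 1, and the call is too close in 23; this pair was itself counted.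

Looking ahead to the next pair of this class, the difference in the conductor-like model of acetonitrile can be put equal to the one in the gas phase, a rule that is off by 1.0 kcal/mol or less eight times out of ten; in 411 of the 435 ranked pairs the lower member stays the same; single reaction energies are shifted at least twice as much, 4.7 kcal/mol against 0.5 kcal/mol in the median; what is measured is the change of medium, not the error of the continuum model.

In this pair the difference changes by 0.4 kcal/mol, within the rule's 1.0 kcal/mol; the ranking is the same both times: the isopropyl member lies lower in the gas phase and in the conductor-like model of acetonitrile.

How often such an estimate holds was counted on some computed cases of the class; for further cases it may hold less often.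

The def2-SVP basis is too small for the bonds of oxidised sulfur. On the same geometries the more reliable ωB97M-V/def2-TZVP gives gas-phase reaction energies of -55.3 kcal/mol for the 4-bromophenyl member and -55.9 kcal/mol for the isopropyl member. By those values the two reaction energies are too close to rank. In acetonitrile, by the same solvent shifts as above, they become -51.2 kcal/mol for the 4-bromophenyl member and -51.4 kcal/mol for the isopropyl member, so there the two reaction energies are too close to rank.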